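Let us put the step on the board: `N(=C\c1ccc(cc1)[CH:3]=[O:1])/CCNc1ccnc2cc(Cl)ccc21.C1CC2=NN([C:2]N2C1)c1ccccc1.CO>>C1Cn2[c:2]([n+](-c3ccccc3)nc2C1)[C@@H:3]([O-:1])c1ccc(cc1)/C=N/CCNc1ccnc2c1ccc(Cl)c2.CO`. We begin with the neighbours of the reacting atoms. C3 is the carbon of an aldehyde group: it is double-bonded to O1, carries one hydrogen and sits on a benzene ring. The para position of that ring bears an imine, and the imine nitrogen runs through two methylene groups to an amino link on a chloroquinoline. C2 is a ring carbon of the phenyltriazolylidene. It carries no hydrogen and has a nitrogen on each side, and one of those two nitrogens bears the phenyl group. The methanol appears on both sides as drawn. Between the two sides, C3-C2 forms and O1-C3 turns into a single bond. The product as drawn has a negative charge on O1 and a positive charge on the nitrogen that bears the phenyl group.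

The drawing shows an addition of an N-heterocyclic carbene to an aldehyde, with methanol beside the oxygen.

The forecaster was shown the structures, the changing bonds, the method and what was asked, but no number. The forecaster reasoned that charge separation would be the main cost in the gas phase. The forecaster judged the carbene to be only moderately nucleophilic. It expected the methanol to help considerably at O1. The forecaster reasoned that the product should lie near the reactants, so the transition state should be fairly late. It expected the forming C3-C2 bond to be shorter than in an early addition and clearly longer than in the product.

Now we turn to the saddle point. Wiberg bond orders come from GFN2-xTB. The computed structure shows C3-C2 at 2.01 Å at the transition state and C3-C2 with a bond order of 0.41. The guess of 2.02 Å for C3-C2 ended up 0.01 Å too long. For the product picture we write down C3-C2 measuring 1.53 Å at the product end of the path. The carbonyl group of the saddle point shows O1-C3 with a bond order of 1.53 at the saddle.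

How high is that saddle point? Gas-phase electronic energy is meant, counted from the minimum at the start of the path; in that minimum the molecules form one complex. The structures and energies were obtained with a neural network potential named OrbMol v2. The potential mimics ωB97M-V/def2-TZVPD. Electronic energies were corrected by a small network taught on related steps at the potential's target DFT level. The calculation returns an activation barrier of 6.0 kcal/mol. The blind guess of 11.0 kcal/mol for the barrier turned out 5.0 kcal/mol too high. And where does the step finish? On the board we write a reaction energy that comes to -2.0 kcal/mol from start to end of the path, the products lying together as one complex. One arrangement and conformer of the partners was followed, and a lower one may exist. A hydrogen bond that is not drawn joins a hydroxyl hydrogen of the methanol to O1 at all three points.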